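The reaction as drawn, `C/[N+:8]([CH2-:1])=[CH:4]\C#N.FC(F)(F)[CH:3]=[CH2:7]>>C[N:8]1[CH2:1][CH2:7][C@H:3](C(F)(F)F)[C@H:4]1C#N`, places a cyano group on C4 of one partner and a trifluoromethyl group on C3 of the other, each on a carbon that takes part in a new bond. As drawn, from left to right, this step is a 1,3-dipolar cycloaddition of an azomethine ylide to an alkene. The reacting ends of the azomethine ylide `[CH2-:1]/[N+:8](C)=[CH:4]/C#N` are C1 and C4, with N8 between them. N8 bears a methyl group and a formal positive charge; it is joined by a double bond to C4 and by a single bond to C1, a methylene end with a formal negative charge. C4 holds one hydrogen beside its cyano group. The alkene `[CH2:7]=[CH:3]C(F)(F)F` has its double bond between C3 and C7: C3 holds one hydrogen beside the trifluoromethyl group, and C7 is a terminal methylene. The product `C[N:8]1[CH2:1][CH2:7][C@H:3](C(F)(F)F)[C@H:4]1C#N` is a neutral five-membered ring with one nitrogen atom. Two bonds form: C4-C3 forms between the carbons bearing the cyano and trifluoromethyl groups, and C1-C7 forms between the two methylene ends. C3-C7 drops to a single bond. N8 has only single bonds in the product, and neither N8 nor C1 carries a formal charge there. C3 and C4 are stereocentres in the product, and the drawing specifies the configuration at both. All energies are electronic energies in the gas phase; each reaction energy is taken between the separate, relaxed molecules of the two sides; one set of geometries, optimised at B3LYP-D3(BJ)/def2-SVP, serves both levels. This step's reaction energy reads -59.9 kcal/mol at B3LYP-D3(BJ)/def2-SVP and -52.5 kcal/mol at B3LYP-D3(BJ)/def2-TZVP: a shift of +7.4 kcal/mol. Among the 449 steps counted for this class, the median shift is +6.7 kcal/mol, with eight of ten between +5.9 kcal/mol and +8.0 kcal/mol; this step is among those counted and lies inside that span. With a further step of this class in hand, add 6.7 kcal/mol to its reaction energy at B3LYP-D3(BJ)/def2-SVP to estimate the one at B3LYP-D3(BJ)/def2-TZVP, with a margin of 1.3 kcal/mol, as far as that span reaches from the median; the margin tells how well the one level can stand in for the other in this class, not how accurate either is. This step by the rule: -59.9 kcal/mol plus 6.7 kcal/mol comes to -53.2 kcal/mol, against -52.5 kcal/mol at B3LYP-D3(BJ)/def2-TZVP; the difference, 0.7 kcal/mol, is inside the margin. B3LYP-D3(BJ)/def2-TZVP puts this step's reaction energy too high: on the same geometries ωB97M-V/def2-TZVP gives -66.8 kcal/mol.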